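`C[C:5](=O)[O:1][N-:2][C:7](=[O:4])[CH2:9]CC1CCC1`

Let us put the anion on the board and read it before anything moves. N2 carries the formal negative charge and has two neighbours. One is O1, which bears an acetyl group through C5. The other is the carbonyl carbon C7, which bears O4. C7 also holds C9, the methylene end of a two-carbon chain. The far end of that chain is a four-membered carbon ring, and this ring stands apart from the bonds that change.

The whole step, as drawn, is `C[C:5](=O)[O:1][N-:2][C:7](=[O:4])[CH2:9]CC1CCC1>>C[C:5](=O)[O-:1].C1CC(C[CH2:9][N:2]=[C:7]=[O:4])C1`.

Comparing the two sides, C9-N2 forms, while C9-C7 and N2-O1 break. C7-N2 rises to a double bond. On the right, the negative charge stands on O1, and N2 is bonded to both C9 and C7. The acetyl group leaves with O1 as a separate ion.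

The step drawn here, read from left to right, is a Lossen rearrangement of an O-acyl hydroxamate anion to an isocyanate and a carboxylate ion.

What number do we write beside the saddle point of this step? If we hold the structures still and change the level of theory, how far does that number move? And if we change the medium, how far then?

Before we quote any energy, we fix our terms: unless something else is named, barriers are counted from the reactant at its lowest located minimum and given in electronic energy, in a conductor-like polarizable continuum model of water, at ωB97M-V/def2-TZVP//B3LYP-D3(BJ)/ma-def2-SVP (with p functions on hydrogen); the geometries were optimised in that medium too.

On those terms, the calculation finds a 29.6 kcal/mol barrier above the reactant at its lowest located minimum, in electronic energy at ωB97M-V/def2-TZVP//B3LYP-D3(BJ)/ma-def2-SVP (with p functions on hydrogen) in a conductor-like polarizable continuum model of water.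

Now we put the same saddle point to the other levels. Keeping the structures of the saddle point and of the minima on both sides as B3LYP-D3(BJ)/ma-def2-SVP (with p functions on hydrogen) gave them, the barrier in electronic energy above the reactant at its lowest located minimum in a conductor-like polarizable continuum model of water is 26.4 kcal/mol at B3LYP-D3(BJ)/ma-def2-SVP (with p functions on hydrogen), 30.5 kcal/mol at M06-2X/def2-TZVP, 28.2 kcal/mol at PBE0-D3(BJ)/def2-TZVP, 28.9 kcal/mol at ωB97X-D/def2-TZVP and 29.6 kcal/mol at ωB97M-V/def2-TZVP.

What does the medium do to the climb? We take three media in turn. To begin, going from the gas phase to a conductor-like polarizable continuum model of dichloromethane at B3LYP-D3(BJ)/ma-def2-SVP (with p functions on hydrogen), both on the geometries optimised in a conductor-like polarizable continuum model of water, in electronic energy, lowers the barrier, counted from the reactant at its lowest located minimum, by 2.6 kcal/mol.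

Next, going from the gas phase to a conductor-like polarizable continuum model of acetonitrile at B3LYP-D3(BJ)/ma-def2-SVP (with p functions on hydrogen), both on the geometries optimised in a conductor-like polarizable continuum model of water, in electronic energy, lowers the barrier, counted from the reactant at its lowest located minimum, by 3.0 kcal/mol.

And finally, going from the gas phase to a conductor-like polarizable continuum model of water at B3LYP-D3(BJ)/ma-def2-SVP (with p functions on hydrogen), both on the geometries optimised in a conductor-like polarizable continuum model of water, in electronic energy, lowers the barrier, counted from the reactant at its lowest located minimum, by 3.1 kcal/mol.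

Where does the step lead, once the isocyanate and the carboxylate ion have formed?

The step shows a reaction energy of -28.8 kcal/mol between the minima at the two ends of the path, in electronic energy at ωB97M-V/def2-TZVP//B3LYP-D3(BJ)/ma-def2-SVP (with p functions on hydrogen) in a conductor-like polarizable continuum model of water.

The calculation also gives a reaction energy of -33.0 kcal/mol between the minima at the two ends of the path, in electronic energy at B3LYP-D3(BJ)/ma-def2-SVP (with p functions on hydrogen) in a conductor-like polarizable continuum model of water.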